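On seeing the structures, the forecaster thought of the ethylene as the partner that would set the price. The two reactants are `C=C` and `C=NC(C)(C)C`, and the labelled reaction is `[CH2:6]=[CH2:8].CC(C)(C)[N:5]=[CH2:1]>>[CH:6]#[CH:8].CC(C)(C)[NH:5][CH3:1]`. Read off the drawing, two hydrogens change owners. C6-H6 breaks and C8-H8 breaks on the ethylene. C1-H6 forms on the methylene carbon of the imine and N5-H8 forms on its nitrogen. The products are `C#C` and `CNC(C)(C)C`. The reacting atoms make a ring of six at the transition state.

The forecaster reasoned that giving up two strong bonds to hydrogen would cost the ethylene dearly, and that the extra carbon-carbon bonding gained should be a poor return. It reasoned that saturating the imine would pay back only part of this. The forecaster argued that the opposite hydrogen transfer should have a barrier of its own, so the forward barrier should be very high. It also thought that carrying two hydrogens through a cyclic arrangement would be demanding, because the ethylene carbons would have to rehybridise toward a linear geometry. From the unfavourable balance the forecaster inferred that the transition state should look like the products and so be late. The forecaster pictured C6-H6 as already long at that point, and it expected N5-H8 to be fairly short and well developed.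

The RGD1 data set reports no path followed from this saddle point at a DFT level; it assigned the saddle point to this reaction with a trained classifier. The saddle point and the energies are the set's: electronic energies at B3LYP-D3/TZVP in the gas phase, each side as the set optimised it, each molecule on its own. Ours, at B3LYP-D3(BJ)/def2-SVP on the set's geometries, are the bond orders (Wiberg, IAO basis) and the IAO charges.

The geometry of the saddle point comes before the energies. On the nitrogen side, the optimised structure has an N5-H8 distance of 1.15 Å at the transition state. For this bond, the forecast of 1.25 Å for N5-H8 was 0.10 Å too long, which counts as a hit. The hydrogen it takes up comes from C8, and the same structure shows a C8-H8 distance of 1.57 Å. The other hydrogen sits between two carbons, with a C1-H6 distance of 1.39 Å and a C6-H6 distance of 1.33 Å. The forecast of 1.50 Å for C6-H6 was 0.17 Å too long.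

What do the bond orders say about the two hydrogens? For H8, the calculation finds an N5-H8 bond order of 0.63 and a C8-H8 bond order of 0.28. For H6 there is a C1-H6 bond order of 0.45 beside a C6-H6 bond order of 0.49. The two heavy-atom bonds of the ring come out with a C8-C6 bond order of 2.36 and a C1-N5 bond order of 1.32.

Put as shares of each bond's change between reactant and product, the H8 pair reads as follows: N5-H8 has made 69% of its change in bond order, and C8-H8 has made 71% of its change in bond order. For the H6 pair, C1-H6 has made 48% of its change in bond order, and C6-H6 has made 49% of its change in bond order. Comparing the two new bonds, N5-H8 is further along than C1-H6 at the transition state. The analysis also assigns a synchronicity of 0.88 at the transition state. Over the whole set, on average the four forming and breaking bonds stand at 59% of their change in bond order at the transition state. As to where the saddle point stands between the two sides, the blind forecast that the transition state would be late does not hold: the saddle point is central.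

Now the energies. The balance between the two sides is a reaction energy of 19.4 kcal/mol. For the way back, from acetylene and the amine, the data set has a reverse barrier above the separate products that comes to 36.0 kcal/mol. In the forward direction the result is a 55.3 kcal/mol barrier above the separate reactants. On that height, the blind forecast of 65.0 kcal/mol for the barrier was 9.7 kcal/mol too high.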